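The forecaster had the structures of the two molecules, the bonds that change, the level of theory and the medium in view. It had no number of the calculation: no energy, no length, no charge. The step before it is `Br[C:8]([CH:5]=[CH2:4])=[CH2:1].Fc1ccc(C[CH:6]=[O:2])cc1>>Fc1ccc(C[C@H:6]2[CH2:4][CH:5]=[C:8](Br)[CH2:1][O:2]2)cc1`.

As drawn, from left to right, this step is a hetero-Diels-Alder reaction of a diene with a heterodienophile.

Partner A is `[CH2:4]=[CH:5][C:8](=[CH2:1])Br`, which bears C1, C4, C5 and C8, and partner B is `[O:2]=[CH:6]Cc1ccc(F)cc1`, which bears O2 and C6.

What do the drawings show? C1 and C4 are the two methylene ends of partner A, and the bromine stands on C8. C6 is the aldehyde carbon of partner B, with O2 as its oxygen, and C6 also carries the fluorinated benzyl group. Two bonds form, C4-C6 and C1-O2, and they close a ring of six atoms. In the drawing, C5-C8 rises to a double bond, while C4-C5, C8-C1 and C6-O2 each drop to a single bond.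

How high would the barrier be? The forecaster reasoned that the aldehyde and the diene would be an electronic mismatch. It argued that the bromine would withdraw density and donate only weakly, so neither partner would activate the other strongly. It concluded that the barrier should be raised by the lack of any acid to polarize the carbonyl.

Where on the path should the saddle point lie? The forecaster reasoned that two strong single bonds would replace two pi bonds. It judged that the weak activation should bring the transition state to a central position.

And what would the two forming bonds look like there? The forecaster expected them to be unequal. It assumed that a carbon-oxygen bond would be the shorter kind and that oxygen would be the nucleophilic end, attacking C1 next to the bromine; it took C1 for the electron-poorer terminus, probably mistakenly, since the bromine's pi donation tends to make C1 the electron-richer one. It expected the carbonyl carbon C6 to be the electrophilic end, bonding to C4. Even so, it expected C1-O2 to be the longer of the two at the transition state.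

The calculation comes next, and its energies share one convention. The setting, unless another is named: electronic energy, ωB97M-V/def2-TZVP//B3LYP-D3(BJ)/def2-SVP, the gas phase, with a barrier measured from the separated molecules. The path has a single stage.

Which frontier orbitals face each other across the narrower gap? The orbitals start with the HOMO of partner A at -6.8 eV at B3LYP-D3(BJ)/def2-SVP and the LUMO of partner A at -1.3 eV at B3LYP-D3(BJ)/def2-SVP. Next come the HOMO of partner B at -6.7 eV at B3LYP-D3(BJ)/def2-SVP and the LUMO of partner B at -0.9 eV at B3LYP-D3(BJ)/def2-SVP. The gap from the HOMO of partner A to the LUMO of partner B at B3LYP-D3(BJ)/def2-SVP, 5.8 eV, is larger than the gap from the HOMO of partner B to the LUMO of partner A at B3LYP-D3(BJ)/def2-SVP, 5.4 eV.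

What does the climb cost each molecule? Bending the two into shape is one entry in the ledger, and their interaction at the saddle point is the other. The electronic distortion energy of partner B at B3LYP-D3(BJ)/def2-SVP in the gas phase, 14.7 kcal/mol, is smaller than that of partner A, 26.9 kcal/mol. The 26.9 kcal/mol of electronic energy to distort partner A, the 14.7 kcal/mol of electronic energy to distort partner B and the electronic interaction energy of -23.8 kcal/mol between them add up to the barrier of 17.8 kcal/mol in electronic energy above the separated molecules at B3LYP-D3(BJ)/def2-SVP in the gas phase.

How high is the barrier, then, in the setting named above? The calculation arrives at a barrier of 25.0 kcal/mol above the separated molecules, in electronic energy at ωB97M-V/def2-TZVP//B3LYP-D3(BJ)/def2-SVP in the gas phase. The blind forecast of 27.0 kcal/mol for the barrier in electronic energy above the separated molecules at ωB97M-V/def2-TZVP//B3LYP-D3(BJ)/def2-SVP in the gas phase came out 2.0 kcal/mol too high, which counts as a hit.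

The other end of the path is the next thing to settle. The step as a whole comes to a reaction energy that comes to -29.6 kcal/mol between the separate, relaxed molecules of the two sides, in electronic energy at ωB97M-V/def2-TZVP//B3LYP-D3(BJ)/def2-SVP in the gas phase.

What do the forming bonds look like at the saddle point? The transition state is endo, and its reacting atoms form a ring of six atoms. The optimised structure has C4-C6 measuring 2.04 Å at the transition state. The forecast of 2.10 Å for C4-C6 came out 0.06 Å too long, which counts as a hit. On the oxygen side stands C1-O2 measuring 2.03 Å. The forecast of 2.25 Å for C1-O2 came out 0.22 Å too long. The path ends with C4-C6 measuring 1.55 Å at the product end of the path and C1-O2 measuring 1.42 Å.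

How far have the bonds come at the saddle point? The charges are IAO charges and the bond orders are of Wiberg's kind, in the IAO basis, at B3LYP-D3(BJ)/def2-SVP. The new links show C4-C6 with a bond order of 0.47 at the transition state and C1-O2 with a bond order of 0.36. The backbone of partner A carries C5-C8 with a bond order of 1.39, C4-C5 with a bond order of 1.42 and C8-C1 with a bond order of 1.46. The carbonyl of partner B has C6-O2 with a bond order of 1.44. C4-C6 has made 48% of its change in bond order, and C1-O2 has made 37% of its change in bond order. The two forming bonds have made 42% of their change in bond order on average, with a synchronicity of 0.87 at the transition state. The blind forecast that the transition state would be central holds: the saddle point is central.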